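Question: follow the step between the two molecules drawn below along its reaction path, from the reactant end to the product end, and say which bonds change and how.

Answer: The reactant end holds two partners, `c1ccc([N+:2](=[CH2:8])[O-:3])cc1` and `Clc1cccc([C:1]#[CH:4])c1`; the drawn product is `Clc1cccc([C:1]2=[CH:4][CH2:8][N:2](c3ccccc3)[O:3]2)c1`. The step drawn here, read from left to right, is a 1,3-dipolar cycloaddition of a nitrone to an alkyne.

On the nitrone side, N2 carries a phenyl ring, a double bond to the methylene carbon C8 and a single bond to O3; N2 bears a formal positive charge and O3 a formal negative charge. On the alkyne side, C1 carries the chlorophenyl ring and a triple bond to the terminal carbon C4, which holds one hydrogen. In the product, C8 is joined to C4 and O3 to C1, so a five-membered ring closes through O3, N2, C8, C4 and C1; the phenyl ring stays on N2 and the chlorophenyl ring on C1. Two bonds form, C8-C4 and O3-C1. C8-N2 drops to a single bond. C4-C1 is a triple bond in the alkyne and a double bond in the product.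

Now the energies. Unless the sentence names something else, read every energy as electronic energy at B3LYP-D3(BJ)/def2-SVP in the gas phase and every barrier as measured from the complex of the two partners. For the bonds, by bond order is meant the Wiberg bond order in the IAO basis.

The contacts to read are C8 with C4 and O3 with C1. At 3% of the stretch of the path in which the bonds change, the electronic energy at B3LYP-D3(BJ)/def2-SVP in the gas phase is 8.6 kcal/mol above the complex of the two partners, with C8-C4 at 2.64 Å (bond order 0.07), O3-C1 at 2.61 Å (0.05).

Where does the transition state lie? The transition state is reached at 33% of the stretch of the path in which the bonds change. At that point the same two pairs, C8 with C4 and O3 with C1, are the ones to read. At 33% of the stretch of the path in which the bonds change, the electronic energy at B3LYP-D3(BJ)/def2-SVP in the gas phase is 14.1 kcal/mol above the complex of the two partners, with C8-C4 at 2.15 Å (bond order 0.36), O3-C1 at 2.35 Å (0.20). The calculation gives a barrier that comes to 14.1 kcal/mol in electronic energy above the complex of the two partners at B3LYP-D3(BJ)/def2-SVP in the gas phase. Beside it stands a barrier that comes to 17.0 kcal/mol in electronic energy above the complex of the two partners at ωB97M-V/def2-TZVP//B3LYP-D3(BJ)/def2-SVP in the gas phase.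

Which of the two new bonds has come further at this point? C8-C4 is further along than O3-C1 at the transition state. How far have the bond changes come at the transition state on the whole? Judged by how far the bond changes have come at the transition state, 27% on average (under 40% early, over 60% late), the transition state is early; the per cent of the stretch says where it lies on the way, which is another measure.

Do the two new bonds change together or one after the other? Along the path O3-C1 lags behind C8-C4. The path runs in one stage. At what point of the stretch has each new bond gone halfway? C8-C4 has made half of its change by 41% of the stretch of the path in which the bonds change, and O3-C1 has made half of its change by 66% of that stretch.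

The path goes on beyond the point at 33% of the stretch of the path in which the bonds change: the energy there is still 59.0 kcal/mol above the minimum at the product end of the path. The step comes out with a reaction energy that comes to -44.9 kcal/mol in electronic energy between the minima at the two ends of the path at B3LYP-D3(BJ)/def2-SVP in the gas phase.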